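Which groups sit on the reacting atoms in `C[C:3](C)=[C:4]=O.C[C:8]#[C:7]C>>C[C:3]1(C)[C:4](=O)[C:8](C)=[C:7]1C`?

The step drawn here, read from left to right, is a [2+2] cycloaddition of a ketene with an alkyne to a cyclobutenone.

In the ketene, C3 bears two methyl groups and is doubly bonded to C4, and C4 carries the oxygen and no other substituent. In the alkyne, C7 and C8 are joined by the triple bond and each bears one methyl group.

Which bonds change between these atoms? Two bonds form: C3-C7 joins the carbon with the two methyl groups to one alkyne carbon, and C4-C8 joins the carbonyl carbon to the other. C3-C4 drops to a single bond. C8-C7 is drawn triple in the alkyne and double in the product.

What ring does the drawing show? The product has one four-membered ring, made up of C3, C4, C8 and C7.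

The level is B3LYP-D3(BJ)/def2-SVP throughout, and the kind of energy is electronic; as its zero a barrier has the separated molecules; a solvent model enters by single points alone, on the geometries optimised in the gas phase.

This step has a barrier of 18.5 kcal/mol in the gas phase and one of 16.9 kcal/mol in a conductor-like polarizable continuum model of toluene: the change of medium shifts the barrier by -1.6 kcal/mol.

In the class as counted, 102 steps, a median shift of -0.9 kcal/mol is found, and a span of -1.5 kcal/mol to -0.2 kcal/mol for eight of ten; this step is one of the counted; it lies below that span.

Where a further step of this class comes in, the class's rule gives that step's barrier in the conductor-like model of toluene as the one in the gas phase less 0.9 kcal/mol, plus or minus 0.7 kcal/mol (so far does the span reach from its median); the margin speaks of the shift alone and leaves open whether the continuum model is right; more than half of the median shift is margin here (0.7 kcal/mol of 0.9 kcal/mol): the direction carries to a further step, the size much less so.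

On the present step 18.5 kcal/mol less 0.9 kcal/mol comes out at 17.6 kcal/mol, beside 16.9 kcal/mol computed in the conductor-like model of toluene, so that 0.7 kcal/mol lies between the two, inside the margin; had nothing been taken off, 1.6 kcal/mol would lie between the two; the margin goes by the span's longer side, so a step past the end that lies nearer the median may still be inside it.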